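Begin with what the forecaster could see, and what it could not. It had the two structures, the bonds that change, the level and the medium, and it had not one number from the calculation. You stand where it stood, so look at the reaction as drawn: `C/[CH:10]=[CH:5]/[CH2:13][O:1][c:12]1[cH:11][cH:9][c:2](C(N)=O)[cH:6][cH:7]1>>C[C@@H:10]([CH:5]=[CH2:13])[C@@H:11]1[C:12](=[O:1])[CH:7]=[CH:6][C:2](C(N)=O)=[CH:9]1`. As drawn, from left to right, this step is a Claisen-type [3,3]-sigmatropic rearrangement of an allyl vinyl or allyl aryl ether, sulfide or amine.

What can you read off? A four-carbon chain hangs on O1 through C13, and O1 sits on C12 of a six-membered ring. C5 and C10 carry the double bond of the chain, and C10 bears a methyl group. C11 is the ring carbon next to C12, and the carboxamide group stands on C2, across the ring from C12. Which bonds change? C11-C10 forms and O1-C13 breaks. C5-C10 drops to a single bond, C13-C5 rises to a double bond, and C12-O1 rises to a double bond. Six atoms make up the ring of the shift: O1, C13, C5, C10, C11 and C12.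

How high should the barrier be? The forecaster reasoned that the step would sacrifice the stabilisation of the intact ring. That loss should raise the barrier above that of an aliphatic allyl vinyl ether. The forecaster argued that the carboxamide group would draw electron density from the ring and make C11 a poorer partner for C10. That should nudge the barrier upward by a small amount. And the lengths? The forecaster assumed that the bond that breaks would be more advanced than the bond that forms. It expected the methyl group on C10 to favour a slightly longer forming bond. The carbon-oxygen distance should therefore be the shorter of the two at the saddle point. Where should the transition state lie? The forecaster expected it roughly midway along the path.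

Now the calculation. The level is ωB97M-V/def2-TZVP//B3LYP-D3(BJ)/def2-SVP in the gas phase, the energies are given in electronic energy and a barrier is counted from the minimum at the reactant end of the path, unless something else is named. How high is the climb? The calculation finds a 39.5 kcal/mol barrier at ωB97M-V/def2-TZVP//B3LYP-D3(BJ)/def2-SVP in the gas phase, in electronic energy, above the minimum at the reactant end of the path. The blind forecast of 33.0 kcal/mol for the barrier in electronic energy above the minimum at the reactant end of the path at ωB97M-V/def2-TZVP//B3LYP-D3(BJ)/def2-SVP in the gas phase was 6.5 kcal/mol too low. The step as drawn carries a reaction energy of 14.4 kcal/mol at ωB97M-V/def2-TZVP//B3LYP-D3(BJ)/def2-SVP in the gas phase, in electronic energy, between the minima at the two ends of the path.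

Turn to the saddle point itself, where the six atoms of the ring lie roughly as in the chair form of cyclohexane. Take the bond that breaks: the ether starts from an O1-C13 distance of 1.42 Å at the reactant end of the path, and the optimised structure has an O1-C13 distance of 2.25 Å at the transition state. The forecast of 1.98 Å for O1-C13 was 0.27 Å too short. The new bond is the counterpart, with a C11-C10 distance of 1.58 Å at the product end of the path set against a C11-C10 distance of 2.24 Å at the transition state. The forecast of 2.28 Å for C11-C10 was 0.04 Å too long, which counts as a hit.

Bond orders are Wiberg bond orders in the IAO basis and charges are IAO charges, at B3LYP-D3(BJ)/def2-SVP. With that settled, how far has each bond come? The saddle point has a bond order of 0.35 for C11-C10 at the transition state and a bond order of 0.22 for O1-C13. Elsewhere in the ring of six you find a bond order of 1.50 for C12-O1, a bond order of 1.58 for C13-C5 and a bond order of 1.36 for C5-C10. For O1 the calculation has -0.32 e on O1 at the reactant end of the path against -0.45 e on O1 at the transition state. C11-C10 stands at 38% of its change in bond order, and O1-C13 stands at 77% of its change in bond order. The two forming and breaking bonds have made 57% of their change in bond order on average. The blind forecast that the transition state would be central holds: the saddle point is central.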